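`C[C:6](=[O:5])[C:4](C1CCC1)=[C:9]=[O:10].FC(F)(F)[CH:2]=[O:1]>>C[C:6]1=[C:4](C2CCC2)[C:9](=[O:10])[O:1][C@@H:2](C(F)(F)F)[O:5]1`

`C[C:6](=[O:5])[C:4](c1ccccn1)=[C:9]=[O:10].FC(F)(F)[CH:2]=[O:1]>>C[C:6]1=[C:4](c2ccccn2)[C:9](=[O:10])[O:1][C@H:2](C(F)(F)F)[O:5]1`

One class holds both reactions shown: taken from left to right as drawn, either one is a [4+2] cycloaddition of an alpha-oxoketene with a carbonyl compound to a 1,3-dioxin-4-one.

The cyclobutyl member and the 2-pyridyl member share one left-hand partner, trifluoroacetaldehyde, with carbonyl carbon C2 and carbonyl oxygen O1. The other molecule on the left-hand side of each reaction is an open-chain alpha-oxoketene: ketone oxygen O5 sits on C6, C6 is joined to C4, and C4 is joined to the ketene carbon C9, which carries O10. The right-hand side of each reaction is a single molecule with a six-membered ring that holds two oxygen atoms. That ring runs from O5 through C6, C4, C9, O1 and C2 back to O5, and O10 stands outside it as the carbonyl oxygen on C9. Two bonds form, both between the two left-hand molecules: O5-C2 and C9-O1. O5-C6, C4-C9 and C2-O1 each drop to a single bond, and C6-C4 rises to a double bond; no bond between two atoms is lost outright. The one group that is changed stands on C4: a cyclobutyl ring, joined through one of its carbons, in the cyclobutyl member, and a pyridine ring, joined through the carbon next to its nitrogen, in the 2-pyridyl member. It sits on C4 on both sides of the reaction, directly on an atom whose bonds change, and on the right-hand side C4 is a ring atom of the product. C4 is also bonded to C9, one end of the new C9-O1 bond.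

The four numbers rest on the structures optimised in the gas phase; both reaction energies are defined alike: the difference between the separate, relaxed molecules of the two sides, with the left-hand side subtracted; lower means further towards the negative; at 1.0 kcal/mol or less apart, two reaction energies are too close to call; the level B3LYP-D3(BJ)/def2-SVP and electronic energy are common to the four reaction energies.

Taken in the gas phase, the reaction energy is -36.0 kcal/mol in the cyclobutyl member's case and -34.2 kcal/mol in the 2-pyridyl member's: a difference of 1.8 kcal/mol, and the cyclobutyl member lies lower.

The cyclobutyl member has a reaction energy of -35.3 kcal/mol in a conductor-like polarizable continuum model of toluene, the 2-pyridyl member one of -33.4 kcal/mol; the difference comes to 1.9 kcal/mol, and the lower value belongs to the cyclobutyl member.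

The difference, the 2-pyridyl member's reaction energy less the cyclobutyl member's, is what a formal exchange would cost or give: the 2-pyridyl member's reaction forwards together with the cyclobutyl member's backwards.

The step from the gas phase to the conductor-like model of toluene changes the reaction energy of the cyclobutyl member by +0.7 kcal/mol and that of the 2-pyridyl member by +0.8 kcal/mol; the difference was +1.8 kcal/mol and becomes +1.9 kcal/mol: a change of 0.1 kcal/mol.

For 824 pairs from 468 reactions of the class, a pair's difference changes by a median of 0.3 kcal/mol, against 0.9 kcal/mol for a reaction energy alone, both as sizes; in eight pairs out of ten the change is 0.6 kcal/mol or less; ranking is possible in the gas phase for 551 pairs: in the conductor-like model of toluene the ranking comes out the same in 524, opposite in none, too close to call in 27; this pair was itself counted.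

For a pair of the class that was not counted, the difference in the gas phase serves as the estimate in the conductor-like model of toluene, to within 0.6 kcal/mol eight times out of ten; the lower member stays the lower in 524 of 551 pairs that can be ranked; the 0.3 kcal/mol of a difference compares with 0.9 kcal/mol for a reaction energy on its own: at least double; agreement between the two settings is counted; the accuracy of the continuum model is a separate matter.

In this pair the difference changes by 0.1 kcal/mol, within the rule's 0.6 kcal/mol; the ranking is the same both times: the cyclobutyl member lies lower in the gas phase and in the conductor-like model of toluene.

How often such an estimate holds was counted on some computed cases of the class; for further cases it may hold less often.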